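The question is how high the barrier of the step `COC(=O)Oc1c[cH:1][cH:6][cH:3][c:7]1[O:9][CH2:5][CH:10]=[CH2:11]>>COC(=O)OC1=C[CH:1]=[CH:6][C@@H:3]([CH2:11][CH:10]=[CH2:5])[C:7]1=[O:9]` is, and in which kind of energy that height is counted.

On the left, O9 joins the ring carbon C7 to the allyl group at its methylene end, C5. The other end of the allyl group, C11, is a terminal alkene carbon. C7 has two ring neighbours: C3, which bears a hydrogen, and a carbon that carries the methyl carbonate group. Read across the arrow, C3-C11 forms and O9-C5 breaks. C7-O9 rises to a double bond, C5-C10 rises to a double bond, and C10-C11 drops to a single bond. In the ring, C3-C7 and C3-C6 drop to single bonds, and C6-C1 rises to a double bond. The step drawn here, read from left to right, is a Claisen-type [3,3]-sigmatropic rearrangement of an allyl vinyl or allyl aryl ether, sulfide or amine. The saddle point in question has the boat shape: its ring of six atoms lies roughly as in the boat form of cyclohexane.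

The forecaster reasoned that the aromatic ring would be lost in this step. It thought that the new carbonyl double bond should recover much of that loss. The forecaster concluded that the product should still lie above the ether. It reasoned that disrupting the ring should also be the price of the barrier. The forecaster judged that a boat should cost more than a chair, given eclipsing of the allyl fragment with the ring and poorer orbital overlap. It thought the carbonate group might add a little more by weakening the nucleophilic character of C3.

Now the height itself. Unless something else is named, an energy here is an electronic energy at ωB97M-V/def2-TZVP on geometries from B3LYP-D3(BJ)/def2-SVP in the gas phase, and a barrier is counted from the reactant at its lowest located minimum. The calculation finds a 43.0 kcal/mol barrier in electronic energy above the reactant at its lowest located minimum at ωB97M-V/def2-TZVP//B3LYP-D3(BJ)/def2-SVP in the gas phase. The blind forecast of 36.0 kcal/mol for the barrier in electronic energy above the reactant at its lowest located minimum at ωB97M-V/def2-TZVP//B3LYP-D3(BJ)/def2-SVP in the gas phase was 7.0 kcal/mol too low.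

Zero-point energy enters first, with a 41.1 kcal/mol barrier in electronic energy with zero-point energy above the reactant at its lowest located minimum at ωB97M-V/def2-TZVP//B3LYP-D3(BJ)/def2-SVP in the gas phase. The enthalpy of activation is the enthalpy of the transition state minus that of the reactant, each being the electronic energy plus the zero-point energy, the thermal energy and the pressure-volume term. Next comes a 41.0 kcal/mol barrier in enthalpy above the reactant at its lowest located minimum at ωB97M-V/def2-TZVP//B3LYP-D3(BJ)/def2-SVP in the gas phase. The harmonic treatment of free energy brings a 41.7 kcal/mol barrier in free energy (harmonic, 1 atm) above the reactant at its lowest located minimum at ωB97M-V/def2-TZVP//B3LYP-D3(BJ)/def2-SVP in the gas phase. Treating the low modes after Grimme brings a 41.5 kcal/mol barrier in free energy (low modes after Grimme, 1 atm) above the reactant at its lowest located minimum at ωB97M-V/def2-TZVP//B3LYP-D3(BJ)/def2-SVP in the gas phase. With the standard state changed, the harmonic treatment brings a 41.7 kcal/mol barrier in free energy (harmonic, 1 M) above the reactant at its lowest located minimum at ωB97M-V/def2-TZVP//B3LYP-D3(BJ)/def2-SVP in the gas phase, and the Grimme treatment a 41.5 kcal/mol barrier in free energy (low modes after Grimme, 1 M) above the reactant at its lowest located minimum at ωB97M-V/def2-TZVP//B3LYP-D3(BJ)/def2-SVP in the gas phase.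

The same geometries can also be taken to other levels: on the geometries optimised at B3LYP-D3(BJ)/def2-SVP, the saddle point's and those of the minima on both sides, the barrier in electronic energy above the reactant at its lowest located minimum in the gas phase comes to 35.2 kcal/mol at B3LYP-D3(BJ)/def2-SVP, 33.5 kcal/mol at B3LYP-D3(BJ)/def2-TZVP, 42.7 kcal/mol at M06-2X/6-311+G(d,p), 44.1 kcal/mol at ωB97X-D/def2-SVP and 43.0 kcal/mol at ωB97M-V/def2-TZVP. Taken one at a time, in electronic energy in the gas phase, the change from B3LYP-D3(BJ)/def2-SVP to B3LYP-D3(BJ)/def2-TZVP//B3LYP-D3(BJ)/def2-SVP lowers the barrier, counted from the reactant at its lowest located minimum, by 1.7 kcal/mol. Likewise, in electronic energy in the gas phase, the change from B3LYP-D3(BJ)/def2-SVP to M06-2X/6-311+G(d,p)//B3LYP-D3(BJ)/def2-SVP raises the barrier, counted from the reactant at its lowest located minimum, by 7.5 kcal/mol. In electronic energy in the gas phase, the change from B3LYP-D3(BJ)/def2-SVP to ωB97X-D/def2-SVP//B3LYP-D3(BJ)/def2-SVP raises the barrier, counted from the reactant at its lowest located minimum, by 8.9 kcal/mol.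

That leaves where the step leads. The step shows a reaction energy in electronic energy between the minima at the two ends of the path at B3LYP-D3(BJ)/def2-SVP in the gas phase that comes to 10.6 kcal/mol. The step has a reaction energy in electronic energy between the minima at the two ends of the path at ωB97M-V/def2-TZVP//B3LYP-D3(BJ)/def2-SVP in the gas phase that comes to 8.9 kcal/mol. The two sides have a reaction energy in electronic energy between the separate, relaxed molecules of the two sides at ωB97M-V/def2-TZVP//B3LYP-D3(BJ)/def2-SVP in the gas phase that comes to 8.6 kcal/mol. The blind forecast of 6.0 kcal/mol for the reaction energy in electronic energy between the separate, relaxed molecules of the two sides at ωB97M-V/def2-TZVP//B3LYP-D3(BJ)/def2-SVP in the gas phase was 2.6 kcal/mol too low.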